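`CC(C)(C)O[C:8]1=[CH:4][CH2:5][N:1]=[N:2][C@H:6]1C>>CC(C)(C)O/[C:8](=[CH:6]\C)[CH:4]=[CH2:5].[N:2]#[N:1]`

`C[C@@H:6]1[N:2]=[N:1][CH2:5][CH:4]=[C:8]1Cl>>C/[CH:6]=[C:8](\Cl)[CH:4]=[CH2:5].[N:2]#[N:1]`

The two reactions drawn here belong to one class: read from left to right, each is a retro-Diels-Alder loss of dinitrogen from a 3,6-dihydropyridazine to a diene.

The single change between the two: the tert-butoxy member has a tert-butoxy group on C8, attached through its oxygen, and the chloro member has a chlorine atom on that same carbon. Everything else in the drawings is shared, labels included. Each reactant is a six-membered ring with one carbon-carbon double bond and one nitrogen-nitrogen double bond. Going round the ring: C8, C4, C5, N1, N2, C6. C5 is a methylene carbon, and C6 is a stereocentre carrying a methyl group and one hydrogen. In both reactions C6-N2 and C5-N1 break, and no bond forms between atoms that were apart. In the carbon chain that stays behind, C8-C4 drops to a single bond, while C6-C8 and C4-C5 each rise to a double bond. The varied group sits on C8, next to C6, an atom that loses a bond to nitrogen, and it stays on C8 in the product. The products are dinitrogen, from N1 and N2 with a triple bond between them, and an open-chain diene with C5 and C6 at its ends, the methyl group on C6 and the varied group on the inner carbon C8.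

Electronic energy and the gas phase apply to every barrier here; a barrier means, for both members, the height above the reactant at its lowest located minimum; no lower barrier is named where the two lie within 1.0 kcal/mol; the energies at both levels rest on the geometries optimised at B3LYP-D3(BJ)/def2-SVP.

At B3LYP-D3(BJ)/def2-SVP the calculation gives 9.9 kcal/mol for the tert-butoxy member and 8.3 kcal/mol for the chloro member; the chloro member's is the lower by 1.6 kcal/mol.

At ωB97M-V/def2-TZVP, the tert-butoxy member has a barrier of 13.6 kcal/mol and the chloro member one of 11.1 kcal/mol, a gap of 2.5 kcal/mol with the chloro member as the lower.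

Going from B3LYP-D3(BJ)/def2-SVP to ωB97M-V/def2-TZVP, the barrier of the tert-butoxy member moves by +3.7 kcal/mol, that of the chloro member by +2.8 kcal/mol; the chloro member's barrier less the tert-butoxy member's makes a gap of -1.6 kcal/mol before the change and of -2.5 kcal/mol after, a move of 0.9 kcal/mol.

Across 315 counted pairs of 253 reactions in this class, the same change of level moves a barrier by 3.4 kcal/mol in the median and a pair's gap by 0.4 kcal/mol, sizes without sign; eight of ten gaps move by 0.8 kcal/mol or less; where the gap is called at B3LYP-D3(BJ)/def2-SVP, in 144 pairs, the order holds at ωB97M-V/def2-TZVP in 120, turns in none and is too close to call in 24; this pair is one of those counted.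

For a further pair of this class, the gap at B3LYP-D3(BJ)/def2-SVP carries over to ωB97M-V/def2-TZVP as it is, within 0.8 kcal/mol in eight cases of ten; a barrier by itself moves by 3.4 kcal/mol in the median, at least twice as far as a gap (0.4 kcal/mol); what is counted is what the change of level does to a pair's gap, not the error of either level.

The gap of this pair moves by 0.9 kcal/mol, which lies beyond the 0.8 kcal/mol that covers eight cases of ten; the chloro member has the lower barrier at B3LYP-D3(BJ)/def2-SVP and at ωB97M-V/def2-TZVP alike: the order holds.

How often such an estimate holds was counted on some computed cases of the class; for further cases it may hold less often.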